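Let us begin with what sits on the reacting atoms in `CC(=O)[C:5]([CH:4]=[CH2:2])=[CH2:8].CC(=O)OC[CH:6]=[O:3]>>CC(=O)OC[C@H:6]1[CH2:2][CH:4]=[C:5](C(C)=O)[CH2:8][O:3]1`. On the left, C5 carries the acetyl group, with the methylene end C8 double-bonded to it and C4 on its other side. C4 is double-bonded to C2, a second bare methylene end. In the other molecule, C6 is the aldehyde carbon, double-bonded to O3, and the acetoxymethyl group stands on C6.

As drawn, from left to right, this step is a hetero-Diels-Alder reaction of a diene with a heterodienophile.

Reading across the arrow, two bonds form, C2-C6 and C8-O3, and a six-membered ring holding O3 closes. C2-C4 drops to a single bond, C5-C8 drops to a single bond, C6-O3 drops to a single bond, and C4-C5 rises to a double bond. The saddle point between the two ends is the exo one, with acetoxymethyl as the reference group, and its reacting atoms form a ring of six atoms.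

So what number do we write beside that saddle point? From which zero do we count it, and what happens to it when the level or the medium changes?

Let us fix the terms: unless something else is named, an energy here is an electronic energy at ωB97M-V/def2-TZVP on geometries from B3LYP-D3(BJ)/def2-SVP in the gas phase and a barrier is counted from the separated molecules. For our saddle point the calculation gives a 20.3 kcal/mol barrier in electronic energy above the separated molecules at ωB97M-V/def2-TZVP//B3LYP-D3(BJ)/def2-SVP in the gas phase.

That zero is one of two. The two partners also form a complex, and the count can start there. That start brings a 26.7 kcal/mol barrier in electronic energy above the complex of the two partners at ωB97M-V/def2-TZVP//B3LYP-D3(BJ)/def2-SVP in the gas phase. How far apart do the two zeros lie at the level of the geometries? Counted from the complex of the two partners the barrier in electronic energy at B3LYP-D3(BJ)/def2-SVP in the gas phase is 8.6 kcal/mol higher than counted from the separated molecules. One caution: in a basis of this size each partner borrows the other's basis functions once the two are close, which lowers the complex and the transition state by a few kcal/mol against the separated molecules (basis-set superposition).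

Now we keep the structures and turn to the level of theory. Level after level on the same structures (the saddle point and the minima on both sides, from B3LYP-D3(BJ)/def2-SVP), the barrier in electronic energy above the separated molecules in the gas phase reads 14.6 kcal/mol at B3LYP-D3(BJ)/def2-SVP, 21.1 kcal/mol at B3LYP/6-31G(d), 19.1 kcal/mol at M06-2X/6-311+G(d,p), 19.8 kcal/mol at ωB97X-D/6-311+G(d,p) and 20.3 kcal/mol at ωB97M-V/def2-TZVP. Taken one at a time, from B3LYP-D3(BJ)/def2-SVP to B3LYP/6-31G(d)//B3LYP-D3(BJ)/def2-SVP the barrier, counted from the separated molecules, rises by 6.5 kcal/mol; both barriers are in electronic energy in the gas phase. In the same way, from B3LYP-D3(BJ)/def2-SVP to M06-2X/6-311+G(d,p)//B3LYP-D3(BJ)/def2-SVP the barrier, counted from the separated molecules, rises by 4.5 kcal/mol; both barriers are in electronic energy in the gas phase. Likewise, from B3LYP-D3(BJ)/def2-SVP to ωB97X-D/6-311+G(d,p)//B3LYP-D3(BJ)/def2-SVP the barrier, counted from the separated molecules, rises by 5.2 kcal/mol; both barriers are in electronic energy in the gas phase.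

Last comes the medium. Going from the gas phase to a conductor-like polarizable continuum model of acetonitrile at B3LYP-D3(BJ)/def2-SVP, in electronic energy, raises the barrier, counted from the separated molecules, by 1.8 kcal/mol. Alongside it, going from the gas phase to the SMD (solvation model based on density) continuum model of acetonitrile at B3LYP-D3(BJ)/def2-SVP, in electronic energy, raises the barrier, counted from the separated molecules, by 1.3 kcal/mol. Now a second solvent enters: going from the gas phase to a conductor-like polarizable continuum model of toluene at B3LYP-D3(BJ)/def2-SVP, in electronic energy, moves the barrier, counted from the separated molecules, by 0.9 kcal/mol: the two values count as about the same. Alongside that, going from the gas phase to the SMD (solvation model based on density) continuum model of toluene at B3LYP-D3(BJ)/def2-SVP, in electronic energy, moves the barrier, counted from the separated molecules, by 0.6 kcal/mol: the two values count as about the same.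

Where does the step lead? The step ends with a -22.9 kcal/mol reaction energy in electronic energy between the minima at the two ends of the path at B3LYP-D3(BJ)/def2-SVP in the gas phase. The same step shows a -25.0 kcal/mol reaction energy in electronic energy between the minima at the two ends of the path at ωB97M-V/def2-TZVP//B3LYP-D3(BJ)/def2-SVP in the gas phase.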